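`CCCC[S:5]C.C#C[CH2:3][Br:4]`

The sulfur S5 of `CCCCSC` carries a methyl group and a butyl group. C3 of `C#C[CH2:3][Br:4]` is a methylene carbon that bears the bromine Br4 and stands next to the carbon-carbon triple bond. The reaction as drawn is `CCCC[S:5]C.C#C[CH2:3][Br:4]>>C#C[CH2:3][S@+:5](C)CCCC.[Br-:4]`, in which S5-C3 forms and C3-Br4 breaks. Two neutral molecules stand on the left; on the right, S5 bears a formal positive charge and Br4 a formal negative charge. As drawn, from left to right, this step is a bimolecular alkylation of a sulfide by an alkyl halide to a sulfonium salt.

The forecaster reasoned that the alkyne next to C3 would lower the energy of the transition state through overlap with a developing, partially occupied orbital. It judged that the methyl and butyl groups would leave the sulfur open to attack. A soft, polarizable sulfur should suit a soft carbon center, and bromide should leave readily. The forecaster inferred a figure for the barrier from these points. The forecaster reasoned that the bond to a soft, fairly weak nucleophile would lag and that C3-Br4 would change before S5-C3. It guessed a central transition state for a neutral nucleophile attacking with ions forming. The forecaster pictured S5 attacking C3 from the side opposite Br4. It pictured one transition state and no intermediate, with the path running in one stage.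

The level is B3LYP-D3(BJ)/ma-def2-SVP (with p functions on hydrogen) in a conductor-like polarizable continuum model of acetonitrile and the energies are given in electronic energy, unless something else is named; a barrier is counted from the complex of the two partners; the geometries were optimised in that medium too. By bond order is meant the Wiberg bond order in the IAO basis. The two bonds to watch sit on C3: 1% into the stretch of the path in which the bonds change, the electronic energy at B3LYP-D3(BJ)/ma-def2-SVP (with p functions on hydrogen) in a conductor-like polarizable continuum model of acetonitrile stands at 2.4 kcal/mol above the complex of the two partners; S5-C3 is 3.05 Å long (bond order 0.04), C3-Br4 is 2.09 Å long (0.86). Where does the transition state lie? The transition state lies at 46% of the stretch of the path in which the bonds change. For the height of this saddle point the calculation finds an 18.7 kcal/mol barrier in electronic energy above the complex of the two partners at ωB97M-V/def2-TZVP//B3LYP-D3(BJ)/ma-def2-SVP (with p functions on hydrogen) in a conductor-like polarizable continuum model of acetonitrile. The path's own profile has a 10.4 kcal/mol barrier in electronic energy above the complex of the two partners at B3LYP-D3(BJ)/ma-def2-SVP (with p functions on hydrogen) in a conductor-like polarizable continuum model of acetonitrile. The blind forecast of 16.0 kcal/mol for the barrier in electronic energy above the complex of the two partners at B3LYP-D3(BJ)/ma-def2-SVP (with p functions on hydrogen) in a conductor-like polarizable continuum model of acetonitrile came out 5.6 kcal/mol too high. On the position of the saddle point, the blind forecast that the transition state would be central holds: judged by how far the bond changes have come at the transition state, 46% on average (under 40% early, over 60% late), the transition state is central; the per cent of the stretch says where it lies on the way, which is another measure. At the transition state, S5-C3 is less advanced than C3-Br4. For the two bonds on C3, C3-Br4 is half changed at 41% of the stretch of the path in which the bonds change, and S5-C3 is half changed at 59% of that stretch. As for the sequence of the bond changes, the blind forecast that C3-Br4 would change before S5-C3 along the path has the numbers leaning its way: they put C3-Br4 ahead, though not by enough on every measure for a firm call. The forecast that the path would run in one stage holds: along the path the bonds change in one stage. Then S5 and C3 are the atoms to look at: 77% into the stretch of the path in which the bonds change, the electronic energy at B3LYP-D3(BJ)/ma-def2-SVP (with p functions on hydrogen) in a conductor-like polarizable continuum model of acetonitrile stands at 4.5 kcal/mol above the complex of the two partners; S5-C3 is 2.22 Å long (bond order 0.68), C3-Br4 is 2.88 Å long (0.12). At 77% of that stretch the path is not yet at its end: the energy there lies 16.3 kcal/mol above the minimum at the product end of the path. The calculation gives a reaction energy in electronic energy between the minima at the two ends of the path at B3LYP-D3(BJ)/ma-def2-SVP (with p functions on hydrogen) in a conductor-like polarizable continuum model of acetonitrile that comes to -11.8 kcal/mol.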